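Student: What goes on along the path of `COC(=O)[C:4](=[O:5])[CH2:7][SiH:1](C)C>>COC(=O)[C:4]([O:5][SiH:1](C)C)=[CH2:7]`?

Tutor: Start with the drawing, and read the left side atom by atom. Si1 carries a hydrogen and two methyl groups, and its fourth bond goes to C7. C7 is a methylene carbon with two hydrogens. Its other neighbour is C4, the ketone carbon, which holds O5 by a double bond. The remaining bond of C4 goes to the carbon of the methyl ester group. Now walk along the chain: Si1, C7, C4, O5. In the reactant two atoms stand between Si1 and O5, and no bond joins them.

On the right side, Si1 sits on O5 and keeps its hydrogen and both methyl groups. C7 has become a methylene end, and C4 still carries the ester group, drawn alike on both sides. C4 has three neighbours on each side, namely O5, C7 and the ester carbon. What differs is which of those bonds is double: C4-O5 on the left, C7-C4 on the right. The neighbours of silicon differ as well: C7 on the left, O5 on the right.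

Compare the two drawings and the changes can be named. Si1-O5 forms and Si1-C7 breaks. C7-C4 rises to a double bond, and C4-O5 drops to a single bond.

The step drawn here, read from left to right, is a 1,3-shift of a silyl group from carbon to oxygen.

Now to the numbers. What follows is electronic energy at B3LYP-D3(BJ)/def2-SVP in the gas phase wherever nothing else is named, with each barrier counted from the minimum at the reactant end of the path. By bond order is meant the Wiberg bond order in the IAO basis, by charge the IAO charge.

Keep your eye on Si1 and on its two partners, O5 and C7. 27% into the stretch of the path in which the bonds change, the electronic energy at B3LYP-D3(BJ)/def2-SVP in the gas phase stands at 27.4 kcal/mol above the minimum at the reactant end of the path; Si1-O5 is 2.20 Å long (bond order 0.19), Si1-C7 is 2.06 Å long (0.68).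

Where does the transition state lie? The transition state comes at 53% of the stretch of the path in which the bonds change. How high is it? The calculation finds a barrier of 36.3 kcal/mol in electronic energy above the minimum at the reactant end of the path at B3LYP-D3(BJ)/def2-SVP in the gas phase. Beside that stands a barrier of 33.0 kcal/mol in electronic energy above the minimum at the reactant end of the path at ωB97M-V/def2-TZVP//B3LYP-D3(BJ)/def2-SVP in the gas phase. How far have Si1-O5 and Si1-C7 come at that point? The two forming and breaking bonds have made 53% of their change in bond order at the transition state, on average: by that measure (under 40% early, over 60% late) it is central; where it lies on the way, in per cent of the stretch, is another measure. The path has a single stage.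

Turn once again to Si1, O5 and C7. 100% into the stretch of the path in which the bonds change, the electronic energy at B3LYP-D3(BJ)/def2-SVP in the gas phase stands at 13.9 kcal/mol above the minimum at the reactant end of the path; Si1-O5 is 1.78 Å long (bond order 0.69), Si1-C7 is 2.74 Å long (0.03). At 100% of that stretch the path is not yet at its end: the energy there lies 24.3 kcal/mol above the minimum at the product end of the path. The step as drawn has a reaction energy of -10.4 kcal/mol in electronic energy between the minima at the two ends of the path at B3LYP-D3(BJ)/def2-SVP in the gas phase.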